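`N#Cc1ccc([N:9]=[N+:8]=[N-:6])cc1.N#C[C:4](C#N)=[CH2:7]`

We have two bonds to make on this board, N9-C7 and N6-C4, and the reaction that asks for them is `N#Cc1ccc([N:9]=[N+:8]=[N-:6])cc1.N#C[C:4](C#N)=[CH2:7]>>N#Cc1ccc([N:9]2[N:8]=[N:6][C:4](C#N)(C#N)[CH2:7]2)cc1`. The step drawn here, read from left to right, is a 1,3-dipolar cycloaddition of an azide to an alkene. Let us take the partners one at a time. In `N#Cc1ccc([N:9]=[N+:8]=[N-:6])cc1` the chain of three nitrogens hangs from a benzene ring through N9, and that ring carries a cyano group at the position opposite. N8, the middle nitrogen, is drawn with a formal positive charge, and N6, the terminal one, with a formal negative charge. In `N#C[C:4](C#N)=[CH2:7]` the carbon C4 bears both cyano groups, and C7 is the methylene end of the double bond. So N9 and C7 are one pair of atoms to join, and N6 and C4 are the other. C7-C4 and N8-N9 each drop to a single bond in the same step.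

Now we draw the other side of the arrow. The molecule `N#Cc1ccc(N2CC(C#N)(C#N)N=N2)cc1` holds a five-membered ring of three nitrogens and two carbons, and the benzene ring hangs from one of those nitrogens. The ring closes through the two ends of the nitrogen chain and both carbons of the double bond. The formal charges of the starting chain are gone from this drawing.

We fix our terms for the path. Energies are given in electronic energy at B3LYP-D3(BJ)/def2-SVP in the gas phase and a barrier is counted from the complex of the two partners, unless something else is named. By bond order is meant the Wiberg bond order in the IAO basis. We now walk from the reactant end towards the product end, with our eyes on N9-C7 and N6-C4.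

Where does the transition state lie? The transition state comes at 47% of the stretch of the path in which the bonds change. Looking at N9-C7 and N6-C4, the point at 47% of the stretch of the path in which the bonds change has an electronic energy at B3LYP-D3(BJ)/def2-SVP in the gas phase of 18.1 kcal/mol above the complex of the two partners, with 1.94 Å for N9-C7 (bond order 0.46), 2.36 Å for N6-C4 (0.25). How high is the climb from the complex? The calculation finds a barrier of 18.1 kcal/mol at B3LYP-D3(BJ)/def2-SVP in the gas phase, in electronic energy, above the complex of the two partners. Beside it stands a barrier of 21.4 kcal/mol at ωB97M-V/def2-TZVP//B3LYP-D3(BJ)/def2-SVP in the gas phase, in electronic energy, above the complex of the two partners. How far have the bond changes come at the transition state? Judged by how far the bond changes have come at the transition state, 37% on average (under 40% early, over 60% late), the transition state is early; the per cent of the stretch says where it lies on the way, which is another measure. Along the path the bonds change in one stage.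

Then, for N9-C7 and N6-C4 again, the point at 99% of the stretch of the path in which the bonds change has an electronic energy at B3LYP-D3(BJ)/def2-SVP in the gas phase of 5.3 kcal/mol below the complex of the two partners, with 1.49 Å for N9-C7 (bond order 0.94), 1.66 Å for N6-C4 (0.82). Next, the path goes on beyond the point at 99% of that stretch: the energy there is still 4.7 kcal/mol above the minimum at the product end of the path. The calculation gives a reaction energy of -10.0 kcal/mol at B3LYP-D3(BJ)/def2-SVP in the gas phase, in electronic energy, between the minima at the two ends of the path.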